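Let us put on the board what the forecaster could see, and what stayed hidden from it. It had the two drawn molecules, the ring they become, the list of bonds that change, and the question. It had no geometry, no energy, no orbital, no charge. Here is the reaction with its labels: `CC(C)(C)[CH:9]=[N+:4]=[N-:3].CC(=O)[C:6]#[CH:1]>>CC(=O)[C:6]1=[CH:1][C@@H:9](C(C)(C)C)[N:4]=[N:3]1`. To fix the names, partner A is `CC(C)(C)[CH:9]=[N+:4]=[N-:3]`, which bears N3, N4 and C9, and partner B is `[CH:1]#[C:6]C(C)=O`, which bears C1 and C6.

We read the drawing before anything else. Partner A is a chain of three reacting atoms, C9, N4 and N3, with a tert-butyl group on C9. Partner B is a triple bond between C1 and C6. C1 is the terminal carbon and carries a hydrogen. C6 carries the acetyl group. Two new bonds appear in the product: C9-C1 forms and N3-C6 forms. With them a ring of five atoms closes, made of C9, N4, N3, C6 and C1, and in it C1-C6 drops to a double bond and C9-N4 drops to a single bond.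

Now the forecast. The forecaster reasoned that the carbon end of the three-atom chain would be the nucleophilic end. It thought that the acetyl group would pull electrons out of the triple bond, and that the empty orbital there would weigh heaviest on the terminal carbon. The carbon-carbon contact was expected to be the strong one, so its distance at the saddle point should be the shorter of the two, and the nitrogen end should close afterwards. On the energy, the forecaster argued that bending a triple bond would cost something, while the acetyl group should ease the approach. It expected a great deal of energy to be released on closing the ring. From that release the forecaster inferred that the saddle point should lie close to the reactants, and that the climb from the complex of the two molecules would be low to moderate.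

We turn to the optimised saddle point, where the reacting atoms form a ring of five atoms, and we begin with the carbon-carbon contact. The structure shows a C9-C1 distance of 2.16 Å at the transition state. On this length, the forecast of 2.20 Å for C9-C1 came out 0.04 Å too long, which counts as a hit. At the other end of the ring we find an N3-C6 distance of 2.56 Å. The forecast of 2.55 Å for N3-C6 came out 0.01 Å too short, which counts as a hit.

How far along are the two bonds at this geometry? We need a convention here: bond orders are Wiberg bond orders in the IAO basis and charges are IAO charges, at B3LYP-D3(BJ)/def2-SVP. By that count, C9-C1 stands at 33% of its change in bond order at the transition state, and N3-C6 stands at 15% of its change in bond order. The vibration that carries the system over the top is a single imaginary frequency of 364i cm-1, and within it C9-C1 makes up 73% of the stretching of the two forming bonds in the imaginary mode. For the pair as a whole, on average the two forming bonds stand at 24% of their change in bond order at the transition state. As to where the saddle point lies on the path, the blind forecast that the transition state would be early holds: the saddle point is early.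

Which way do the electrons go while this happens? Among the orbitals, the gap from the HOMO of partner A to the LUMO of partner B at B3LYP-D3(BJ)/def2-SVP, 3.9 eV, is smaller than the gap from the HOMO of partner B to the LUMO of partner A at B3LYP-D3(BJ)/def2-SVP, 6.2 eV. In the charges, partner A has given up 0.21 e of charge at the transition state.

That leaves the height, and for energies we need a second convention: barriers are counted from the complex of the two partners; unless something else is named they are given in electronic energy, in the gas phase, at ωB97M-V/def2-TZVP//B3LYP-D3(BJ)/def2-SVP. We look at the cost of bending each molecule into its shape at the saddle point, and there the 12.0 kcal/mol of electronic energy to distort partner A, the 7.1 kcal/mol of electronic energy to distort partner B and the electronic interaction energy of -15.8 kcal/mol between them add up to the barrier of 3.3 kcal/mol in electronic energy above the separated molecules at B3LYP-D3(BJ)/def2-SVP in the gas phase. That figure is counted from its own starting point and stays on its own line of the board. For the whole step, the calculation has a reaction energy of -57.8 kcal/mol in electronic energy between the minima at the two ends of the path at ωB97M-V/def2-TZVP//B3LYP-D3(BJ)/def2-SVP in the gas phase. The climb from the complex comes out as a 13.1 kcal/mol barrier in electronic energy above the complex of the two partners at ωB97M-V/def2-TZVP//B3LYP-D3(BJ)/def2-SVP in the gas phase. Against this number, the blind forecast of 11.0 kcal/mol for the barrier in electronic energy above the complex of the two partners at ωB97M-V/def2-TZVP//B3LYP-D3(BJ)/def2-SVP in the gas phase came out 2.1 kcal/mol too low.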